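The forecaster could see the structures, the bonds that change, the level, the medium and what was asked; it could not see a single number from the calculation. The step as drawn: `CS[C:2](=[S:3])[O:4][C@@H:7](C=O)[CH3:5]>>CS[C:2]([SH:3])=[O:4].O=C[CH:7]=[CH2:5]`. The step drawn here, read from left to right, is a Chugaev elimination.

Reading the left side: C7 bears the methyl carbon C5, the formyl group and O4. C2 is bonded to O4, to the methylthio sulfur, and by a double bond to S3. On the right side, the former H5 sits on S3, and the two products have separated. So H5-S3 forms, H5-C5 breaks and C7-O4 breaks. C5-C7 rises to a double bond, O4-C2 rises to a double bond and C2-S3 drops to a single bond.

The forecaster pictured S3 acting as an internal base on H5 through a ring of six atoms. It reasoned that the formyl group on C7 would conjugate with the forming C5-C7 double bond and lower the barrier. It thought the hydrogens on C5 not acidic and expected C7-O4 to stretch substantially before H5 moved far. The forecaster expected H5-S3 to be still noticeably long at the transition state. It judged this kind of step enthalpically demanding and guessed one figure for the barrier. The forecaster concluded that bond breaking and bond forming would both be roughly midway, and it expected a central transition state from that.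

Now the geometry, starting at the oxygen end. For C7-O4 the calculation has C7-O4 measuring 1.45 Å at the reactant end of the path and C7-O4 measuring 2.05 Å at the transition state. The forecast of 1.95 Å for C7-O4 was 0.10 Å too short, which counts as a hit.

Then the sulfur end of the transfer. The computed path has H5-S3 measuring 1.35 Å at the product end of the path and H5-S3 measuring 1.84 Å at the transition state. The forecast of 1.65 Å for H5-S3 was 0.19 Å too short.

The carbon end of the transfer remains. Here the optimised structures have H5-C5 measuring 1.10 Å at the reactant end of the path and H5-C5 measuring 1.22 Å at the transition state.

Next question: how far has each bond come? A note on terms: the charges are IAO charges and the bond orders are of Wiberg's kind, in the IAO basis, at B3LYP-D3(BJ)/def2-SVP. At the saddle point the three drawn changes stand at C7-O4 with a bond order of 0.32 at the transition state, H5-C5 with a bond order of 0.62 and H5-S3 with a bond order of 0.29. The rest of the ring shows C5-C7 with a bond order of 1.30, O4-C2 with a bond order of 1.48 and C2-S3 with a bond order of 1.30. For the oxygen, the charges are O4 with a charge of -0.31 e at the reactant end of the path and O4 with a charge of -0.41 e at the transition state.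

In terms of progress, C7-O4 has covered 64% of the way to its product bond order. Likewise, H5-C5 has covered 35% of the way to its product bond order, and H5-S3 has covered 30% of the way to its product bond order. C7-O4 is further along than H5-S3 at the transition state, and at the transition state, H5-C5 is less advanced than C7-O4. Over all three, the three forming and breaking bonds have made 43% of their change in bond order on average at the transition state. The blind forecast that the transition state would be central holds: this is a central transition state. Also worth keeping: the path has a single stage.

Energies come at the end of these notes. The level is ωB97M-V/def2-TZVP//B3LYP-D3(BJ)/def2-SVP in the gas phase and the energies are given in electronic energy with zero-point energy, unless something else is named; a barrier is counted from the minimum at the reactant end of the path. The step overall comes with a reaction energy of 0.6 kcal/mol in electronic energy with zero-point energy between the minima at the two ends of the path at ωB97M-V/def2-TZVP//B3LYP-D3(BJ)/def2-SVP in the gas phase. The climb to the saddle point is a barrier of 38.8 kcal/mol in electronic energy with zero-point energy above the minimum at the reactant end of the path at ωB97M-V/def2-TZVP//B3LYP-D3(BJ)/def2-SVP in the gas phase. The blind forecast of 33.0 kcal/mol for the barrier in electronic energy with zero-point energy above the minimum at the reactant end of the path at ωB97M-V/def2-TZVP//B3LYP-D3(BJ)/def2-SVP in the gas phase was 5.8 kcal/mol too low.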